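Bonds to make and bonds to break, by their atom labels, come straight off the drawn reaction: `CC(C)(C)OC(=O)[CH:9]=[N+:4]=[N-:8].N#C[C:7]#[C:1]C#N>>CC(C)(C)OC(=O)[C@H:9]1[N:4]=[N:8][C:1](C#N)=[C:7]1C#N`. As drawn, from left to right, this step is a 1,3-dipolar cycloaddition of a diazo compound to an alkyne.

Two bonds form, C9-C7 and N8-C1, and no pair of bonded atoms comes apart. On the left stands tert-butyl diazoacetate, `CC(C)(C)OC(=O)[CH:9]=[N+:4]=[N-:8]`, an ester with a tert-butyl group on its single-bonded oxygen. The carbon next to the ester carbonyl group is C9, which carries one hydrogen and a double bond to N4. N4 bears a formal positive charge, and the end nitrogen, N8, bears a formal negative charge. Beside it stands dicyanoacetylene, `N#C[C:7]#[C:1]C#N`, whose carbons C7 and C1 are joined by a triple bond, each of them carrying one cyano group. Both ends of the alkyne bear the same group, so the drawing allows one ring connectivity.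

On the right stands a single molecule, `CC(C)(C)OC(=O)[C@H:9]1[N:4]=[N:8][C:1](C#N)=[C:7]1C#N`, with a five-membered ring. The ring takes three atoms from the diazo compound, C9, N4 and N8, and two from the alkyne, C7 and C1. C9-N4 drops to a single bond. C7-C1, a triple bond in the alkyne, is a double bond in the ring, with a cyano group at each of its carbons. The product carries no formal charges. In the ring, C9 is bonded to N4, C7, one hydrogen and the ester group: four different partners, and the drawing shows one mirror form.

Electronic energies in the gas phase are used throughout; by reaction energy is meant the difference between the separate, relaxed molecules of the two sides; both levels are run on one set of geometries, from B3LYP-D3(BJ)/def2-SVP. From M06-2X/def2-TZVP to ωB97M-V/def2-TZVP this step's reaction energy goes from -40.8 kcal/mol to -47.3 kcal/mol; the shift is -6.5 kcal/mol. Among the 479 steps counted for this class, the median shift is -5.3 kcal/mol, with eight of ten between -6.2 kcal/mol and -4.4 kcal/mol; this step, one of those counted, lies under that span. Given a further step of the class, take 5.3 kcal/mol off its reaction energy at M06-2X/def2-TZVP to estimate the one at ωB97M-V/def2-TZVP, allowing 0.9 kcal/mol, that span's farthest reach from its median; what the margin covers is the shift's spread among the counted steps, not the error of either level. Applied to this step, the rule turns -40.8 kcal/mol into -46.1 kcal/mol (less 5.3 kcal/mol); the value computed at ωB97M-V/def2-TZVP is -47.3 kcal/mol; the difference, 1.2 kcal/mol, is outside the margin.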